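Look at what sits on the reacting atoms as you read this step: `COCC[C:1][O:6]C.C[SiH3:2]>>COCC[C@@H:1]([O:6]C)[SiH2:2]C`. As drawn, from left to right, this step is an insertion of a singlet carbene into the Si-H bond of a hydrosilane.

What does the carbene carbon carry? In `C[O:6][C:1]CCOC`, C1 has two bonds and no hydrogen: on one side stands O6 of a methoxy group, and on the other a chain of two methylene units that ends in a second methoxy group. And the partner? `C[SiH3:2]` is methylsilane, and of the three hydrogens on its silicon atom, Si2, you follow H2.

Which bonds are new on the product side? Two bonds form, C1-Si2 and C1-H2, and one breaks, Si2-H2. What stands on that side? A single molecule, `COCC[C@@H:1]([O:6]C)[SiH2:2]C`, a silane that still has both of its methoxy groups. What has become of C1? It is now a four-bonded carbon with four different substituents, a stereocentre, and the drawing gives it one definite configuration.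

The class is one in which two molecules become one; a reaction energy here is the product side's energy less the reactant side's, taken between the separate, relaxed molecules of the two sides; everything here is at B3LYP-D3(BJ)/def2-SVP in the gas phase, the geometries and harmonic frequencies too. This step's reaction energy is -69.2 kcal/mol in electronic energy and -64.3 kcal/mol with zero-point energy: a correction of +4.9 kcal/mol. The correction is a change in zero-point energy, the energy that every vibration keeps even at absolute zero: where two molecules join, part of their translation and rotation turns into new vibrations, which add to the product side's zero-point energy. Leaving the class aside and counting all 22,029 computed steps in which two molecules become one, none larger than 28 non-hydrogen atoms, the middle one of the corrections is +4.5 kcal/mol; four in five stay between +3.4 kcal/mol and +5.6 kcal/mol; without a class to go by, the estimate is the electronic reaction energy plus 4.5 kcal/mol, give or take 1.1 kcal/mol. That count is mostly of cycloadditions, though, and a whole class of any kind can lie outside its margin. The 39 steps counted for this class have their median correction at +5.0 kcal/mol, and four in five of the corrections lie between +4.4 kcal/mol and +5.6 kcal/mol; this step lies inside that range. Knowing the class sharpens the estimate: add 5.0 kcal/mol to the electronic reaction energy of a further step to reach the one with zero-point energy, margin 0.6 kcal/mol, as far as that range reaches from the median; both margins are on the correction between the two kinds of energy, neither on the level's own error. For this step the count of molecules alone leads to -64.7 kcal/mol, the calculation to -64.3 kcal/mol: a gap of 0.4 kcal/mol, inside the count's margin of 1.1 kcal/mol. The class's rule on this step: -69.2 kcal/mol plus 5.0 kcal/mol gives -64.2 kcal/mol, 0.1 kcal/mol from the computed -64.3 kcal/mol, inside the class's margin of 0.6 kcal/mol; here the class's rule comes nearer.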